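`[Au+:2]<-1(<-[C:1](CN[C:6](CCC2=C(C(c3c(O)c(O)c(O)c(O)c3C2=O)=O)O)=[O:5])#[CH:3]1)<-[C:4]1N(c2c(C)cc(cc2C)C)C=CN1c1c(cc(cc1C)C)C`

Your organic partner is an amide whose nitrogen carries a propargyl group, and gold Au2 sits on its alkyne, on C1 and C3 together. Follow the acyl side from C6 and you pass an ethylene chain, then reach a naphthoquinone ring system dressed with hydroxyl groups. Here is the step, from the gold alkyne complex to the vinyl gold oxazolinium: `[Au+:2]<-1(<-[C:1](CN[C:6](CCC2=C(C(c3c(O)c(O)c(O)c(O)c3C2=O)=O)O)=[O:5])#[CH:3]1)<-[C:4]1N(c2c(C)cc(cc2C)C)C=CN1c1c(cc(cc1C)C)C>>[Au:2](<-[C:4]1N(C=CN1c1c(C)cc(C)cc1C)c1c(C)cc(cc1C)C)/[CH:3]=[C:1]1\C[NH+]=[C:6](CCC2=C(C(c3c(c(c(O)c(O)c3C2=O)O)O)=O)O)[O:5]1`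

Energies and coordinates were taken from a neural network potential, OrbMol v2. How do you read the drawing? Arrows mark ligand atoms that lend electrons to the metal, and arrows from neighbouring carbons stand together for one side-on hold. What else sits on the metal? At the start Au2 bears a dimesityl imidazolylidene carbene. And the charge? The complex bears one positive charge, and the counterion was left out.

Now look at the amide: O5 sits on C6, C6 carries the nitrogen, and that nitrogen carries the methylene carbon attached to C1. The step is the closure of a five-membered ring by an amide oxygen on a gold-bound alkyne. Which atoms move? In the drawing C1-O5 forms, and Au2-C1 breaks. In the final form gold keeps the carbene and holds C3 alone, C3 and C1 make a vinyl unit, and the new ring runs through C1, O5, C6, the nitrogen and the methylene carbon.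

The drawing leaves you questions. How far apart are the joining atoms at the saddle? C1-O5 is 2.07 Å at the top of the barrier and 1.47 Å in the final form. How far has gold let go of C1? At the top of the barrier Au2-C1 reads 2.62 Å; it is 2.27 Å in the starting form and 2.92 Å in the final form. Does gold settle onto C3? In the starting form Au2-C3 is 2.21 Å, at the top of the barrier 2.10 Å, in the final form 2.04 Å. What happens to the alkyne? C3-C1 is 1.22 Å in the starting form, 1.25 Å at the top of the barrier and 1.31 Å in the final form. And the amide? At the top of the barrier O5-C6 is 1.24 Å; it is 1.21 Å in the starting form and 1.29 Å in the final form. What of the angle at C3? At the top of the barrier the angle Au2-C3-C1 comes to 99°; it is 77° in the starting form and 119° in the final form. And the angle at gold? At the top of the barrier the angle C4-Au2-C3 is 173°, in the final form 174°.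

OrbMol v2 aims to copy ωB97M-V/def2-TZVPD; a small network taught at that level on like steps corrected its electronic energies. What does the climb cost you? Energies are gas-phase electronic energy, counted from the starting minimum, unless said otherwise. The step asks for a climb of 10.5 kcal/mol in electronic energy to the saddle point, and it carries a barrier of 10.2 kcal/mol in free energy (298 K, one atmosphere, low modes after Grimme). The barrier comes from one starting conformer. The end lies 4.7 kcal/mol below the start in electronic energy. The electronic energies hold no zero-point energy. The free energy of the step at 298 K comes to -3.2 kcal/mol. Thermal terms were taken from the potential without the correction.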